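Let us put the two partners side by side on the board, every bond still as drawn. One is `Clc1ccccc1[C:5]#[N+:7][O-:6]`: a chlorophenyl ring carrying C5, which is triply bonded to N7, and N7 bears the formal positive charge while O6 bears the negative one. The other is `C[C:2]1=[CH:8]C1`: a ring of three carbons whose double bond joins C2, which carries the methyl group, and C8, which carries a hydrogen. The product we are heading for is `C[C@@:2]12C[C@@H:8]1[O:6][N:7]=[C:5]2c1ccccc1Cl`.

What has to happen, reading only the drawings? C5-C2 forms and O6-C8 forms. C5-N7 drops to a double bond, and C2-C8 drops to a single bond. The three atoms C5, N7 and O6 of one partner and the two atoms C2 and C8 of the other are the reacting atoms, and at the transition state they make a ring of five atoms. In the product the small carbon ring is still there, now sharing the edge from C2 to C8 with the new heterocycle.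

So we write our questions in the corner. Where along the path does the transition state lie? How high is it? Do the two new bonds change together or one after the other? And does the path run through in one sweep?

We need conventions for what comes next. For the bonds, bond orders are Wiberg bond orders in the IAO basis. For the energies, barriers are counted from the complex of the two partners; unless something else is named they are given in electronic energy, in the gas phase, at B3LYP-D3(BJ)/def2-SVP.

Now we walk. At the reactant end we look at the two gaps that have to close, from the carbon end and from the oxygen end of the three-atom partner to the two alkene carbons. In the calculation, 4% into the stretch of the path in which the bonds change, the electronic energy at B3LYP-D3(BJ)/def2-SVP in the gas phase stands at 10.3 kcal/mol above the complex of the two partners; C5-C2 is 2.56 Å long (bond order 0.06), O6-C8 is 2.52 Å long (0.07).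

Next we look for the top of the hill. According to the computed path, the transition state lies at 26% of the stretch of the path in which the bonds change. On the matter of its character, judged by how far the bond changes have come, the transition state is early. The height of that saddle point comes out as a barrier in electronic energy above the complex of the two partners at B3LYP-D3(BJ)/def2-SVP in the gas phase that comes to 14.6 kcal/mol. Beside it we note, on the same geometry, a barrier in electronic energy above the complex of the two partners at ωB97M-V/def2-TZVP//B3LYP-D3(BJ)/def2-SVP in the gas phase that comes to 16.8 kcal/mol.

Then the question of the two new bonds. At the top, C5-C2 and O6-C8 are about equally far along at the transition state. Past the top we can ask for the midpoint of each: C5-C2 is half changed at 44% of the stretch of the path in which the bonds change, and O6-C8 is half changed at 51% of that stretch. As for the overall form, the path has a single stage.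

What remains is the product end, where we look at the same two contacts once the five-membered heterocycle is closed and ask how much energy has come back. There the optimised path shows that 100% into the stretch of the path in which the bonds change, the electronic energy at B3LYP-D3(BJ)/def2-SVP in the gas phase stands at 48.1 kcal/mol below the complex of the two partners; C5-C2 is 1.54 Å long (bond order 0.97), O6-C8 is 1.54 Å long (0.90).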